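`Cl[C:4]1=[C:5](Br)[O:8][C:6](=[O:10])[C:7]1=[O:9]`

Chlorine sits on C4 and bromine on C5, the two ends of the carbon-carbon double bond in `Cl[C:4]1=[C:5](Br)[O:8][C:6](=[O:10])[C:7]1=[O:9]`. Next to C4 stands the ketone carbon C7, which carries O9. Next to C5 stands the ring oxygen O8, and O8 is bonded on its other side to C6, the ester carbonyl carbon, which carries O10.

As drawn, the reaction runs `Cl[C:4]1=[C:5](Br)[O:8][C:6](=[O:10])[C:7]1=[O:9]>>[O+:10]#[C-:6].Cl[C:4]([C:5](Br)=[O:8])=[C:7]=[O:9]`.

As drawn, from left to right, this step is a loss of carbon monoxide from a furan-2,3-dione to an alpha-oxoketene.

What does the ring hold? The reactant is a five-membered ring of four carbons and one oxygen. C6 and C7 stand next to each other, and each bears a carbonyl oxygen, so the ring holds two adjacent carbonyl groups. No hydrogen stands anywhere in the molecule.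

Which bonds break? There are two, O8-C6 and C6-C7. Both belong to C6, so C6 leaves the ring with O10 still attached. The products are `[C-:6]#[O+:10]`, carbon monoxide, made of C6 and O10, and `O=C=C(Cl)C(=O)Br`, which holds all the other atoms in an open chain. No bond forms between atoms that were apart in the reactant: every other change is a change of order.

What becomes of the bonds that stay? O8-C5 rises to a double bond, and O8 ends as a carbonyl oxygen on C5. C4-C5 drops to a single bond. C7-C4 rises to a double bond, and C7 ends between C4 and O9, with double bonds drawn to both. C6-O10 rises to a triple bond, drawn with a positive charge on O10 and a negative charge on C6.

What do the reacting atoms carry in the open chain? Read along the chain, the atoms run O9, C7, C4, C5, O8. Chlorine stays on C4 and bromine stays on C5. The chain therefore joins a ketene unit and a carbonyl bromide unit through C4-C5.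

At B3LYP-D3(BJ)/def2-SVP in the gas phase: electronic energies, counted from the minimum at the reactant end of the path; a bond's progress is the share made of its change in Wiberg bond order between the path's two ends. This step's barrier is 21.7 kcal/mol and its reaction energy +10.7 kcal/mol. The saddle point in numbers: O8-C6 2.20 Å (bond order 0.16) and C6-C7 2.00 Å (bond order 0.41).

69%: so far, on the mean, the two breaking bonds have come at the saddle point; over 158 steps of the class, computed alike, the median is 69%, and the middle eight tenths run from 65% to 74%: this step lies inside that span. Halved at the median of their reaction energies, +18.8 kcal/mol, these steps show a median of 67% at the saddle points of the less uphill half and of 72% in the other half: in this class the bonds have come less far at the saddle points of the less uphill steps; this step is of the less uphill half. Beside two other classes computed alike, from the most downhill on, each with its median reaction energy and the median of how far the bonds have come at its saddle points: 274 steps of the kind a retro-Diels-Alder loss of dinitrogen from a 3,6-dihydropyridazine to a diene: -31.5 kcal/mol, 38%; 2,117 steps of the kind a Claisen-type [3,3]-sigmatropic rearrangement of an allyl vinyl or allyl aryl ether, sulfide or amine: -16.3 kcal/mol, 44%; this step's own class, 158 steps: +18.8 kcal/mol, 69%. In 78 of every 100 steps of this step's class the bond that stands in O8-C6's place is further along at the saddle point than the one in C6-C7's, in 0 the other way round; in 22 the two are level or no call can be made; in this step O8-C6 is the further along. Within 5 points of the median of this step's class: there lie eight of ten or more of its steps, and so much a next step of the class has to allow for; less far the less uphill that next step is.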